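Take the reaction as drawn, `C[Si](C)(C)C/[CH:2]=[CH:6]/[CH2:9][O:4][C:3]#[N:5]>>C[Si](C)(C)C[C@@H:2]([CH:6]=[CH2:9])[N:5]=[C:3]=[O:4]`, and begin with what sits on its labelled atoms. C2 and C6 are the two carbons of the alkene, and each bears one hydrogen. C2 also carries the trimethylsilylmethyl group, a methylene carbon joined to a silicon atom with three methyl groups. C6 carries C9, a second methylene carbon, and C9 is bonded to O4. O4 is bonded to C3, and C3 is triply bonded to N5, so a cyano group closes the chain. What do you have on the left, then? You have an allylic chain with a cyanate group on its oxygen. Read along it and you pass C2, C6, C9, O4, C3 and N5: six atoms in a row, with C2 at one end and N5 at the other.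

Now the right-hand side. What has become of those two ends? N5 is bonded to C2, and C2 now carries four different groups: a hydrogen, the trimethylsilylmethyl group, the nitrogen and a vinyl group built from C6 and C9. The nitrogen, C3 and O4 make up an isocyanate group. No atom has come in or gone away, so the product is an isomer of the reactant. Which bonds must change? One bond forms, N5-C2, and one breaks, O4-C9, and the other four change their order. None of the bonds to silicon is among them. At the saddle point the six reacting atoms form a ring. How high is the barrier on the way there?

No structure was relaxed in a solvent: each number there rests on single points at the gas-phase geometries and is set against the gas phase; energies are electronic, at B3LYP-D3(BJ)/def2-SVP, the barrier counted from the minimum at the reactant end of the path; 0.5 kcal/mol or less counts as about the same. The calculation finds a barrier of 11.4 kcal/mol in the gas phase. Acetonitrile lowers the barrier by 2.5 kcal/mol in the conductor-like model and lowers it by 2.8 kcal/mol in SMD. Toluene lowers the barrier by 1.3 kcal/mol in the conductor-like model and lowers it by 1.4 kcal/mol in SMD. Of the two solvents in the conductor-like model, acetonitrile gives the lower barrier, by 1.2 kcal/mol. Charges are IAO charges. The labelled atoms are C2, C6 and C9 of the allylic chain and O4, C3 and N5 of the cyanate group, and at them N5-C2 forms, O4-C9 breaks, C3-O4 and C9-C6 each rise to a double bond, N5-C3 drops to a double bond and C6-C2 drops to a single bond. Signs aside, the labelled atoms bear 0.26 e more charge at the transition state than at the reactant end of the path. Of every 100 steps computed alike whose labelled atoms bear over 0.10 e more charge, signs aside, at the transition state, acetonitrile in the conductor-like model lowers the barrier in 64, leaves it about the same in 20 and raises it in 16: this step is one of the 64 with the lower barrier; in SMD acetonitrile lowers this step's barrier.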